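`N#Cc1ccc(C[N+:6]([B-:5](F)(F)[CH2:1][CH:4]=[CH2:9])=[CH2:3])cc1>>N#Cc1ccc(C[N:6]([B:5](F)F)[CH2:3][CH2:9][CH:4]=[CH2:1])cc1`

`F[B-:5](F)([CH2:1][CH:4]=[CH2:9])[N+:6](Cc1ccco1)=[CH2:3]>>F[B:5](F)[N:6](Cc1ccco1)[CH2:3][CH2:9][CH:4]=[CH2:1]`

One class holds both reactions shown: taken from left to right as drawn, either one is a transfer of the allyl group from boron to the imine carbon within the adduct of an allylborane with an imine, over a ring of six, giving an aminoborane.

The single change between the two reactions is one group: the 4-cyanophenyl member carries a benzene ring with a cyano group opposite the point of attachment, and the 2-furyl member carries a furan ring bonded through the carbon next to its oxygen. On both sides of each reaction this group is attached to a methylene carbon, and that carbon is bonded to N6. One carbon therefore stands between the group and N6, and the group sits on no atom whose bonds change.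

The left-hand side of each reaction is a single molecule with formal charges: negative on B5, positive on N6. B5 bears two fluorines, is bonded to N6, and holds the allyl chain through C1, with C4 and C9 joined by a double bond. N6 is joined by a double bond to the methylene carbon C3.

The right-hand side is a single neutral molecule, with the formal charges on B5 and N6 gone. It has a new single bond, C9-C3, and C1-B5 breaks. C4-C1 rises to a double bond, C9-C4 drops to a single bond, and N6-C3 drops to a single bond. Nitrogen N6 thus holds a chain of four carbons through C3, ending in the methylene carbon C1.

Reaction energies are ranked with their signs, the more negative being the lower, and not ranked at 1.0 kcal/mol or less apart; right-hand side less left-hand side, taken between the reactant and the product, each at its lowest located minimum: that is either member's reaction energy; reactants and products keep the structures optimised at B3LYP-D3(BJ)/def2-SVP, where their harmonic frequencies are computed as well; the four reaction energies are computed at B3LYP-D3(BJ)/def2-SVP for the gas phase; in the free energies the temperature is 298.15 K and each molecule is an ideal gas at 1 atm.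

For the reaction energy in electronic energy the calculation returns -25.1 kcal/mol for the 4-cyanophenyl member and -24.4 kcal/mol for the 2-furyl member; the two differ by 0.7 kcal/mol: too close to call.

The 4-cyanophenyl member's reaction energy in free energy amounts to -24.8 kcal/mol, the 2-furyl member's to -23.0 kcal/mol; the two differ by 1.8 kcal/mol, with the 4-cyanophenyl member the lower.

On paper, the 2-furyl member's reaction forwards and the 4-cyanophenyl member's backwards add up to an exchange, whose energy is the 2-furyl member's reaction energy less the 4-cyanophenyl member's.

Between electronic energy and free energy the shifts in reaction energy are +0.3 kcal/mol for the 4-cyanophenyl member, +1.4 kcal/mol for the 2-furyl member; the difference between the two changes by 1.1 kcal/mol, from +0.7 kcal/mol to +1.8 kcal/mol.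

For this class the count runs over 182 pairs, which draw on 134 reactions: the median shift of a reaction energy is 1.7 kcal/mol in size, the median change of a difference 0.5 kcal/mol; eight in ten differences change by 0.9 kcal/mol or less; a lower member is named in electronic energy in 102 pairs; in free energy that member stays lower in 87, gives way in none, and the call is too close in 15; this pair is one of the pairs counted for the class.

In the case of one more pair from this class, estimate the difference in free energy by the one in electronic energy; eight times out of ten the two lie within 0.9 kcal/mol; the lower member stays the lower in 87 of 102 pairs that can be ranked; a difference changes by 0.5 kcal/mol in the median, a reaction energy on its own shifts by 1.7 kcal/mol: at least twice as much; what is measured is the change of the kind of energy, not the error of the harmonic treatment.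

The rule, applied to this pair, misses by 1.1 kcal/mol, outside the 0.9 kcal/mol allowed; in electronic energy no lower member can be named, while in free energy the 4-cyanophenyl member lies lower.

How often such an estimate holds was counted on some computed cases of the class; for further cases it may hold less often.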